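In `CN(C)C(=O)[C@]1(C)C[C@@H:1]2[N:4]=[N:7][C@@:3]1(C)[N:6]=[N:2]2>>CN(C)C(=O)[C@]1(C)C[CH:1]=[N:4][N:7]=[C:3]1C.[N:2]#[N:6]`, C3 carries a methyl group and is bonded to a quaternary carbon that bears a second methyl group and the dimethylamide group. C1 carries one hydrogen and is bonded to a methylene group, which in turn is bonded to that quaternary carbon. The dimethylamide group is attached to neither C1 nor C3. Three bridges join C1 and C3: the nitrogen pair N4 and N7, the nitrogen pair N2 and N6, and the methylene group with the quaternary carbon.

The drawing fixes what has to change. C3-N6 and N2-C1 break, and N2 and N6 leave as dinitrogen. In the remaining molecule, C1-N4 and C3-N7 each rise to a double bond and N4-N7 drops to a single bond. The organic product keeps a six-membered ring, and its quaternary carbon still carries the methyl and dimethylamide groups.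

The step drawn here, read from left to right, is a retro-Diels-Alder loss of dinitrogen from the bicyclic adduct of an azine and an alkene.

The forecaster thought the amide group would be roughly a spectator. The forecaster reasoned that the new triple bond in dinitrogen would be exceptionally strong and that opening the bicyclic cage would release energy. It expected the leftover ring to gain conjugation between its two carbon-nitrogen double bonds. The forecaster concluded that the step would be strongly downhill in electronic energy and that the barrier would be moderate.

What, then, does the word barrier refer to here? One saddle point can be quoted as several numbers, each correct for its own choice of energy, zero, level and medium. The level is ωB97M-V/def2-TZVP//B3LYP-D3(BJ)/def2-SVP in the gas phase and the energies are given in electronic energy, unless something else is named; a barrier is counted from the reactant at its lowest located minimum. Under this convention the step has a barrier in electronic energy above the reactant at its lowest located minimum at ωB97M-V/def2-TZVP//B3LYP-D3(BJ)/def2-SVP in the gas phase that comes to 12.6 kcal/mol. The blind forecast of 28.0 kcal/mol for the barrier in electronic energy above the reactant at its lowest located minimum at ωB97M-V/def2-TZVP//B3LYP-D3(BJ)/def2-SVP in the gas phase was 15.4 kcal/mol too high.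

The same saddle point can be read at other levels while the geometries stay untouched. On the geometries optimised at B3LYP-D3(BJ)/def2-SVP, the saddle point's and those of the minima on both sides, the barrier in electronic energy above the reactant at its lowest located minimum in the gas phase comes to 9.5 kcal/mol at B3LYP-D3(BJ)/def2-SVP, 9.4 kcal/mol at B3LYP/6-31G(d), 12.8 kcal/mol at PBE0-D3(BJ)/def2-SVP and 12.6 kcal/mol at ωB97M-V/def2-TZVP. Two of these can be set directly against the level of the geometries themselves. In electronic energy in the gas phase, the change from B3LYP-D3(BJ)/def2-SVP to B3LYP/6-31G(d)//B3LYP-D3(BJ)/def2-SVP moves the barrier, counted from the reactant at its lowest located minimum, by 0.1 kcal/mol, which counts as about the same. In electronic energy in the gas phase, the change from B3LYP-D3(BJ)/def2-SVP to PBE0-D3(BJ)/def2-SVP//B3LYP-D3(BJ)/def2-SVP raises the barrier, counted from the reactant at its lowest located minimum, by 3.3 kcal/mol.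

A continuum medium is the remaining variation, tried for two solvents under two models each. Going from the gas phase to a conductor-like polarizable continuum model of acetonitrile at B3LYP-D3(BJ)/def2-SVP, in electronic energy, raises the barrier, counted from the reactant at its lowest located minimum, by 2.9 kcal/mol, and going from the gas phase to the SMD (solvation model based on density) continuum model of acetonitrile at B3LYP-D3(BJ)/def2-SVP, in electronic energy, raises the barrier, counted from the reactant at its lowest located minimum, by 3.3 kcal/mol. Going from the gas phase to a conductor-like polarizable continuum model of toluene at B3LYP-D3(BJ)/def2-SVP, in electronic energy, raises the barrier, counted from the reactant at its lowest located minimum, by 1.5 kcal/mol, and going from the gas phase to the SMD (solvation model based on density) continuum model of toluene at B3LYP-D3(BJ)/def2-SVP, in electronic energy, raises the barrier, counted from the reactant at its lowest located minimum, by 1.3 kcal/mol.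

That leaves the question of where the step leads. The path has a -44.3 kcal/mol reaction energy in electronic energy between the minima at the two ends of the path at ωB97M-V/def2-TZVP//B3LYP-D3(BJ)/def2-SVP in the gas phase. The same two ends show a -41.6 kcal/mol reaction energy in electronic energy between the minima at the two ends of the path at B3LYP-D3(BJ)/def2-SVP in the gas phase. The two sides taken apart show a -40.6 kcal/mol reaction energy in electronic energy between the separate, relaxed molecules of the two sides at ωB97M-V/def2-TZVP//B3LYP-D3(BJ)/def2-SVP in the gas phase. The blind forecast of -38.0 kcal/mol for the reaction energy in electronic energy between the separate, relaxed molecules of the two sides at ωB97M-V/def2-TZVP//B3LYP-D3(BJ)/def2-SVP in the gas phase was 2.6 kcal/mol too high.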